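`O=C1NCC[CH2:9][NH:11]1` and `C/[CH:1]=[C:6](/C)N[C:2](O)=[O:5]` are the starting structures of the first reaction and the second reaction, and the two share no molecule. This discussion reads each change off the drawings and then asks what the calculation says of each barrier in five kinds of energy.

The starting structure of the first reaction is a cyclic urea. Its ring has six members: a carbonyl carbon, the two nitrogen atoms bonded to it, and a chain of three methylene groups that joins one nitrogen to the other. Each nitrogen carries one hydrogen. N11 is one of these nitrogens, C9 is the methylene carbon bonded to it, and H9 is one of the two hydrogens on C9. The whole change is drawn as `O=C1NCC[CH2:9][NH:11]1>>O=C1NCC[CH-:9][NH2+:11]1`. C9-H9 breaks and N11-H9 forms. H9 moves from the carbon to the nitrogen next to it, and nothing else in the drawing is touched. The product `O=C1NCC[CH-:9][NH2+:11]1` keeps the ring, the carbonyl group and the other nitrogen as they were. C9 now bears one hydrogen and a negative formal charge, and N11 bears two hydrogens and a positive formal charge. What is there at the end and was absent at the start is this pair of opposite formal charges on two neighbouring ring atoms.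

The starting structure of the second reaction is an open chain. It is a carbamic acid whose nitrogen is bonded to one carbon of a carbon-carbon double bond. C2 is the carbon of the carbamic acid group: it bears a hydroxyl group and the nitrogen, and it is doubly bonded to O5. C6 is the alkene carbon that carries the nitrogen and a methyl group, and C1 is the other alkene carbon, with one hydrogen and a methyl group. The change is drawn as `C/[CH:1]=[C:6](/C)N[C:2](O)=[O:5]>>C[CH:1]1[O:5][C:2]2(O)N[C:6]21C`. C2-C6 forms and C1-O5 forms. C6-C1 drops to a single bond, and C2-O5 drops to a single bond. At the transition state the reacting atoms form a ring of four atoms. The product `C[CH:1]1[O:5][C:2]2(O)N[C:6]21C` is bicyclic. One of its rings has four members, an oxygen among them, and the other has three members, the nitrogen among them; the two rings share one bond. That shared bond is the new bond C2-C6. The hydroxyl group, the hydrogen on nitrogen and both methyl groups are carried through unchanged, and no double bond is left in the drawing.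

Read side by side, the drawings have some things in common. Each starting structure holds a carbonyl carbon bonded to nitrogen, and each product holds every atom of its starting structure. In other respects they part. The first reaction begins with a ring and leaves the skeleton of carbon, nitrogen and oxygen atoms as it was, while the second reaction begins with a chain and closes two rings. The first reaction ends with formal charges, and the second reaction ends with none. Of the features on which a pair like this can be sorted, one is stated outright: one or more of the bonds that form or break in the first reaction end at a hydrogen atom, in the second reaction none does; both start from one molecule and end as one. The drawings differ in much else besides. Next come the barriers.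

Each barrier is counted from the minimum at the reactant end of the path; all stand at ωB97M-V/def2-TZVP on geometries from B3LYP-D3(BJ)/def2-SVP in the gas phase. Zero-point and thermal terms come from the frequencies at B3LYP-D3(BJ)/def2-SVP, at 298.15 K. For the first reaction, in kcal/mol: 87.8 in electronic energy, 83.7 with zero-point energy, 83.9 as an enthalpy, 83.6 as a free energy (harmonic, 1 atm), 83.6 as a free energy (low modes after Grimme, 1 M). For the second reaction, in kcal/mol: 90.9 in electronic energy, 88.9 with zero-point energy, 88.4 as an enthalpy, 89.9 as a free energy (harmonic, 1 atm), 89.7 as a free energy (low modes after Grimme, 1 M).

What does zero-point energy do to each barrier? In the calculation, adding zero-point energy moves the first reaction's barrier by -4.1 kcal/mol and the second reaction's by -2.0 kcal/mol: the first reaction's step is the lower by 2.1 kcal/mol. What happens between enthalpy and free energy? For that step, from enthalpy to free energy (harmonic, 1 atm) the second reaction's barrier shifts by +1.5 kcal/mol and the first reaction's by -0.3 kcal/mol; 1.8 kcal/mol lies between the two steps, and the higher one is the second reaction's. How do the two zero-point steps stand among other computed reactions of their own kinds? Among the 2,900 computed reactions from one molecule with a hydrogen among the atoms whose bonds form or break the zero-point step has a median of -3.7 kcal/mol and its first and last tenth at -5.5 kcal/mol and -2.6 kcal/mol: the first reaction's, -4.1 kcal/mol, lies between these two tenths. -2.0 kcal/mol is the second reaction's zero-point step; the 4,051 computed reactions from one molecule with no hydrogen among the atoms whose bonds form or break have a median of -1.8 kcal/mol, with the first tenth at -3.3 kcal/mol and the last at -0.8 kcal/mol: it lies between the two tenths. Next comes the standard state. From 1 atm to 1 M neither free-energy barrier moves: in each reaction one species becomes one saddle point. Where do the two reactions stand against each other at the two ends of the series? Set side by side, in electronic energy the second reaction's barrier is the higher by 3.1 kcal/mol, in free energy (low modes after Grimme, 1 M) by 6.1 kcal/mol: the gap has grown by 3.0 kcal/mol. How often does a pair of this kind show its zero-point steps in this order? As in 81 of 100 pairs of this kind, the reaction with a hydrogen among the atoms whose bonds form or break has the lower zero-point step.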